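Which bonds change in the step `C=[C:4](/[N:5]=[N:9]/N)[C:7](C)=O>>C=[C:4]=[N:5][N:9](N)[C:7](C)=O`, what sits at the reacting atoms, and how high is its barrier?

C7-N9 has to be made and C7-C4 has to be broken. Steps of two public data sets, computed anew, with the same pattern of forming, breaking and order-changing bonds between the same elements make up its class.

The reactant is an open-chain triazene with a vinyl carbon at one end. C4 carries a methylene group through a carbon-carbon double bond, N5 through a single bond, and C7 through the single bond that has to break. C7 is the carbonyl carbon of an acetyl group, so it bears a methyl group and a doubly bonded oxygen besides C4. N5 is joined by a double bond to N9, and N9 carries a terminal amino group as its other neighbour. Neither side of the arrow contains a ring as drawn, neither carries a formal charge, and the two structures are isomers.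

The acetyl group is what moves: it leaves C4 and ends on N9, the atom beyond N5. With that shift C4-N5 rises to a double bond and N5-N9 drops to a single bond. At the saddle point the reacting atoms C4, N5, N9 and C7 form a ring of four atoms. The methyl group and the carbonyl oxygen stay on C7, the methylene group stays on C4, the amino group stays on N9, and no hydrogen changes place.

The product is a ketenimine: C4 now stands between two double bonds, one to the methylene carbon and one to N5. N9 now bears the amino group and the acetyl group beside N5, all through single bonds.

Electronic energies in the gas phase, barriers from the minimum at the reactant end of the path; both levels on geometries from B3LYP-D3(BJ)/def2-SVP. -0.4 kcal/mol: by so much this step's barrier moves from B3LYP/def2-SVP, 66.7 kcal/mol, to B3LYP-D3(BJ)/def2-SVP, 66.3 kcal/mol. Among the 30 steps of its class computed alike the median move is -0.5 kcal/mol; between -1.1 kcal/mol and +0.3 kcal/mol lie eight of ten: this step lies inside that span. Between B3LYP/def2-SVP and B3LYP-D3(BJ)/def2-SVP the class's median move is small, -0.5 kcal/mol: on a next step of this class computed alike it is the allowance that counts: 0.8 kcal/mol around the barrier at B3LYP/def2-SVP with the median added, as in eight of ten or more of these steps. This step's own sum, 66.2 kcal/mol, misses its barrier at B3LYP-D3(BJ)/def2-SVP by 0.1 kcal/mol: within the allowance; taken as it is, the barrier at B3LYP/def2-SVP misses that at B3LYP-D3(BJ)/def2-SVP by 0.4 kcal/mol; this step is itself among the 30 steps counted.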